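Which ring of atoms carries the change in this step? At the saddle point the reacting atoms form a ring of four, and you find them labelled in the reaction as drawn: `C[O:3][C@@H:8](N)[C@H:6]1C[O:2]1>>C[O:3][C@H:6]1C[O:2][C@@H:8]1N`. The steps classed with this one are steps that start from one molecule, taken from two public data sets and computed anew; they share one pattern of bonds with it: two carbon-oxygen bonds form and two carbon-oxygen bonds break. The class takes in which changing bonds share an atom and leaves out all else in a structure; in size the members go up to 9 non-hydrogen atoms.

Now read the reactant with me. What do you see on the left? You see a three-membered ring made of C6, O2 and a methylene carbon. C6 carries one hydrogen, and outside the ring it is bonded to C8. C8 carries a hydrogen, an amino group and O3, and O3 is the oxygen of a methoxy group. Both C6 and C8 are stereocentres as drawn. O2 is the ring oxygen, bonded to C6 and to the methylene carbon, and O3 stands between C8 and its methyl group. Which bonds change at O2? C6-O2 breaks, which opens the three-membered ring, and C8-O2 forms. And at O3? C8-O3 breaks and C6-O3 forms. What do you get on the right? You get a new four-membered ring of C6, the methylene carbon, O2 and C8. C6 now bears the methoxy group, and C8 now bears O2, next to its amino group and its hydrogen.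

B3LYP-D3(BJ)/def2-SVP for energies, geometries and harmonic frequencies alike, an ideal gas at 298.15 K and 1 atm; in this class one molecule passes through the saddle point, and barriers count from the minimum at the reactant end of the path. To the electronic barrier are added the changes in zero-point energy and thermal enthalpy and the entropy term, which is minus the temperature times the change in entropy. In free energy the barrier of this step reads 52.6 kcal/mol, in electronic energy 55.2 kcal/mol: they differ by the correction, -2.6 kcal/mol. The entropy term alone comes to -0.4 kcal/mol: a single molecule keeps its translation and nearly all its rotation on the way to the saddle point. Among 127 steps of this class the correction runs from -4.9 kcal/mol to -2.6 kcal/mol in four cases of five, with -3.5 kcal/mol as its median; the step told here lies at the upper end of that range. To estimate a further step of this class, take 3.5 kcal/mol off its electronic barrier and expect to be within 1.4 kcal/mol, as for at least four in five counted steps. 55.2 kcal/mol less 3.5 kcal/mol leaves 51.7 kcal/mol; computed: 52.6 kcal/mol; the gap, 0.9 kcal/mol, lies inside the margin.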